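`c1coc([CH2:1][OH:3])n1.C[C:4](C(F)(F)F)=[O:2]>>c1coc([CH:1]=[O:3])n1.C[C@H:4](C(F)(F)F)[OH:2]`

`C1CC1[CH2:1][OH:3].C[C:4](C(F)(F)F)=[O:2]>>C1CC1[CH:1]=[O:3].C[C@H:4](C(F)(F)F)[OH:2]`

The two reactions shown share their class: either one, taken from left to right as drawn, is an uncatalysed transfer of two hydrogens from an alcohol to a carbonyl group.

Both reactions have the same ketone on the left-hand side, with the carbonyl carbon C4 bearing a methyl group and a trifluoromethyl group and doubly bonded to O2, and the same secondary alcohol on the right-hand side, with the former H1 on C4 and the former H3 on O2. In the oxazol-2-yl member and the cyclopropyl member alike, the other molecule on the left-hand side is a primary alcohol: C1 carries H1 and O3, and O3 carries H3. The other molecule on the right-hand side is an aldehyde, with C1 doubly bonded to O3. The right-hand side has two bonds that the left-hand side lacks, H1-C4 and H3-O2; H1-C1 and O3-H3 are gone. C1-O3 rises to a double bond, and C4-O2 drops to a single bond.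

The one group that is changed is the substituent on C1. In the oxazol-2-yl member, the ring carbon between the ring oxygen and the ring nitrogen is bonded to C1; in the cyclopropyl member, a ring carbon of the cyclopropyl group is. The first ring has five atoms, the second three. On each side of both reactions the group stands directly on C1, an atom whose bonds change, while C4 and O2 belong to the other molecule.

Only the level changes; the reaction energies stay electronic and in the gas phase; the same structures, those optimised at B3LYP-D3(BJ)/def2-SVP, are used at both levels; right-hand side less left-hand side, taken between the separate, relaxed molecules of the two sides: that is either member's reaction energy; two reaction energies within 1.0 kcal/mol of each other are too close to call; otherwise the more negative one is named as the lower.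

At B3LYP-D3(BJ)/def2-SVP the reaction energy of the oxazol-2-yl member is -4.0 kcal/mol and that of the cyclopropyl member -8.5 kcal/mol, so that the cyclopropyl member lies 4.5 kcal/mol lower.

For the reaction energy at ωB97M-V/def2-TZVP the calculation returns -2.2 kcal/mol for the oxazol-2-yl member and -7.9 kcal/mol for the cyclopropyl member: the cyclopropyl member is lower in reaction energy by 5.7 kcal/mol.

The difference, the cyclopropyl member's reaction energy less the oxazol-2-yl member's, is itself a reaction energy: that of a formal exchange, the cyclopropyl member's reaction run forwards and the oxazol-2-yl member's run backwards.

On going from B3LYP-D3(BJ)/def2-SVP to ωB97M-V/def2-TZVP the reaction energy of the oxazol-2-yl member shifts by +1.8 kcal/mol, the one of the cyclopropyl member by +0.6 kcal/mol; the difference was -4.5 kcal/mol and becomes -5.7 kcal/mol: a change of 1.2 kcal/mol.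

For this class the count runs over 249 pairs, which draw on 225 reactions: this change of level shifts a reaction energy by 0.6 kcal/mol and the difference within a pair by 0.5 kcal/mol, median sizes; in eight pairs out of ten the difference changes by at most 1.2 kcal/mol; a lower member is named at B3LYP-D3(BJ)/def2-SVP in 157 pairs; at ωB97M-V/def2-TZVP that member stays lower in 139, gives way in none, and the call is too close in 18; that count includes this pair.

For a pair of the class that was not counted, the difference at ωB97M-V/def2-TZVP can be put equal to the one at B3LYP-D3(BJ)/def2-SVP, a rule that is off by 1.2 kcal/mol or less eight times out of ten; in 139 of the 157 ranked pairs the lower member stays the same; for a single reaction energy the median shift is 0.6 kcal/mol, above the difference's 0.5 kcal/mol yet under two times that; the counts compare one setting with the other and give no verdict on either level.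

The rule, applied to this pair, misses by 1.2 kcal/mol, within the 1.2 kcal/mol allowed; the ranking is the same both times: the cyclopropyl member lies lower at B3LYP-D3(BJ)/def2-SVP and at ωB97M-V/def2-TZVP.

How often such an estimate holds was counted on some computed cases of the class; for further cases it may hold less often.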